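The forecaster had the drawn structures and the list of bonds that change, and it had no number from any calculation. That is roughly what a synthetic chemist has when a new pair of substrates comes up: a drawing and a way of reading it. The reaction, with its labels, is `C[C:3]1=[CH:9]C[CH:1]=[CH:8]1.C1COC([CH:4]=[O:7])O1>>C[C:3]1=[CH:8][C@@H:1]2C[C@H:9]1[C@H:4](C1OCCO1)[O:7]2`. The step drawn here, read from left to right, is a hetero-Diels-Alder reaction of a diene with a heterodienophile. Partner A is `C[C:3]1=[CH:9]C[CH:1]=[CH:8]1`, which bears C1, C3, C8 and C9, and partner B is `[O:7]=[CH:4]C1OCCO1`, which bears C4 and O7.

Start with the drawing. Partner A is a five-membered carbon ring with a methyl group on C3. Its two ring double bonds are C9-C3 and C8-C1, joined through C3-C8, and a methylene group closes the ring between C1 and C9. Partner B is an aldehyde: C4 bears a hydrogen, is double-bonded to O7, and carries a five-membered ring with two oxygens in it. Reading across the arrow, C9-C4 forms and C1-O7 forms. C9-C3 and C8-C1 each drop to a single bond, C3-C8 rises to a double bond, and C4-O7 drops to a single bond. In the product, a new ring of six atoms runs through C1, O7, C4, C9, C3 and C8.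

What would the transition state look like, seen from that drawing alone? The forecaster reasoned that the methyl group on C3 would make C9 the more nucleophilic end of the diene. The forecaster reasoned likewise that the two oxygens of the neighbouring ring would make C4 somewhat more electrophilic. It expected those two centres to reach each other first. It expected C1-O7 to lag, with C9-C4 clearly the shorter of the two at the transition state. The forecaster judged the aldehyde to be only weakly activated. The forecaster argued that bringing two molecules together would add an entropic cost to the free energy. It reasoned that this cost would come on top of a moderate climb in enthalpy. Both forming bonds should still be long relative to their final lengths, and the diene should be only slightly disturbed. The forecaster concluded that the transition state would lie early on the path.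

Now the saddle point itself. The path has a single stage, and the saddle point on it carries a single imaginary frequency of 429i cm-1. The optimised structure has C9-C4 measuring 1.91 Å at the transition state. The forecast of 2.05 Å for C9-C4 was 0.14 Å too long, which counts as a hit. On the oxygen side the same structure has C1-O7 measuring 2.20 Å. The forecast of 2.35 Å for C1-O7 was 0.15 Å too long, which counts as a hit. The path ends with C9-C4 measuring 1.56 Å at the product end of the path and C1-O7 measuring 1.47 Å.

Next, how far has each bond come? By bond order is meant the Wiberg bond order in the IAO basis, by charge the IAO charge, at B3LYP-D3(BJ)/def2-SVP. Inside the ring of partner A the transition state shows a C3-C8 bond order of 1.38 at the transition state, a C9-C3 bond order of 1.29 and a C8-C1 bond order of 1.49. For the carbonyl of partner B it shows a C4-O7 bond order of 1.40. The two new bonds stand at a C9-C4 bond order of 0.54 and a C1-O7 bond order of 0.26. C9-C4 has covered 55% of the way to its product bond order, and C1-O7 has covered 28% of the way to its product bond order. On average the two forming bonds stand at 42% of their change in bond order. The blind forecast that the transition state would be early does not hold: the transition state is central.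

That leaves the energy. Unless something else is named, barriers are counted from the separated molecules and given in free energy (harmonic, 1 M), in the gas phase, at PBE0-D3(BJ)/def2-SVP//B3LYP-D3(BJ)/def2-SVP. For the step as a whole, the calculation gives a -7.4 kcal/mol reaction energy at PBE0-D3(BJ)/def2-SVP//B3LYP-D3(BJ)/def2-SVP in the gas phase, in free energy (harmonic, 1 M), between the separate, relaxed molecules of the two sides. How high is the climb to the saddle point? Level after level on the same structures (the saddle point and the minima on both sides, from B3LYP-D3(BJ)/def2-SVP), the barrier in free energy (harmonic, 1 M) above the separated molecules in the gas phase reads 21.6 kcal/mol at B3LYP-D3(BJ)/def2-SVP, 21.2 kcal/mol at B3LYP-D3(BJ)/6-31G(d), 26.7 kcal/mol at ωB97M-V/def2-TZVP, 26.9 kcal/mol at ωB97X-D/6-311+G(d,p) and 18.8 kcal/mol at PBE0-D3(BJ)/def2-SVP. The blind forecast of 29.0 kcal/mol for the barrier in free energy (harmonic, 1 M) above the separated molecules at PBE0-D3(BJ)/def2-SVP//B3LYP-D3(BJ)/def2-SVP in the gas phase was 10.2 kcal/mol too high. For steps of this kind the more reliable ωB97M-V/def2-TZVP puts the reaction energy about 7 kcal/mol higher than PBE0-D3(BJ)/def2-SVP does, which would make it about 0 kcal/mol in free energy for this step.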